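I start at the reactant end, where every bond still stands as drawn. The step in front of me is `COC(=O)[C:3](C)=[N+:5]=[N-:1].CCS(=O)(=O)[C:8]#[N:7]>>CCS(=O)(=O)[C:8]1=[N:7][N:1]=[N:5][C@:3]1(C)C(=O)OC`. The step drawn here, read from left to right, is a 1,3-dipolar cycloaddition of a diazo compound to a cyano group.

I read the left side. One molecule is built around C3. C3 carries a methyl group and a methyl ester group, and it is double-bonded to N5. N5 is double-bonded to N1. N5 bears a positive formal charge and N1 a negative one. The other molecule has C8 triply bonded to N7. C8 also carries a sulfonyl group, and the sulfur of that group holds two oxygens and an ethyl group.

Now the right side. I see one molecule with a ring of five atoms: C3, C8, N7, N1 and N5, in that order around it. The methyl group and the ester group both stay on C3. The sulfonyl group stays on C8. C3 now has four single bonds and is a stereocentre. C8 is double-bonded to N7, N7 is singly bonded to N1, and N1 is double-bonded to N5.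

So I write down what must change. Two bonds form: C3-C8 and N1-N7. C3-N5 drops to a single bond. C8-N7 is triple on the left and double on the right.

I fix my terms for the bonds: bond orders are Wiberg bond orders in the IAO basis. I fix them for the energies too: here the level is B3LYP-D3(BJ)/def2-SVP in the gas phase, energies are told in electronic energy and a barrier is measured from the complex of the two partners, save where something else is named.

I watch the two pairs that must join: C3 with C8, and N1 with N7. At 2% of the stretch of the path in which the bonds change, the electronic energy at B3LYP-D3(BJ)/def2-SVP in the gas phase is 4.0 kcal/mol above the complex of the two partners, with C3-C8 at 2.57 Å (bond order 0.08), N1-N7 at 2.73 Å (0.04).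

Where does the transition state lie? The transition state is reached at 42% of the stretch of the path in which the bonds change. The calculation gives an 11.3 kcal/mol barrier in electronic energy above the complex of the two partners at B3LYP-D3(BJ)/def2-SVP in the gas phase for that climb. Beside it stands a 15.5 kcal/mol barrier in electronic energy above the complex of the two partners at ωB97M-V/def2-TZVP//B3LYP-D3(BJ)/def2-SVP in the gas phase.

Do C3-C8 and N1-N7 change together or one after the other? Along the path C3-C8 changes before N1-N7.

I go on along the path and look again at C3-C8 and N1-N7. At 98% of the stretch of the path in which the bonds change, the electronic energy at B3LYP-D3(BJ)/def2-SVP in the gas phase is 5.2 kcal/mol below the complex of the two partners, with C3-C8 at 1.52 Å (bond order 0.95), N1-N7 at 1.58 Å (0.89). The point at 98% of that stretch is not the path's end: its energy stands 3.3 kcal/mol above the minimum at the product end of the path. The calculation finds a -8.5 kcal/mol reaction energy in electronic energy between the minima at the two ends of the path at B3LYP-D3(BJ)/def2-SVP in the gas phase.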